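`[CoH:5]<-1(<-[P:1](c2ccccc2)(c2ccccc2)c2ccccc2)(<-[C-]#[O+])(<-[CH2:2]=[CH:6]1CO[C@@H]1O[C@@H]([C@@H](O)[C@H]1O)CSc1[nH]ncn1)<-[C-:4]#[O+]`

Both sides of this step keep the sugar ring, its hydroxy groups and the triazole ring on its sulfur arm, and the methylene ether link on C6 stays in place.

`[CoH:5]<-1(<-[P:1](c2ccccc2)(c2ccccc2)c2ccccc2)(<-[C-]#[O+])(<-[CH2:2]=[CH:6]1CO[C@@H]1O[C@@H]([C@@H](O)[C@H]1O)CSc1[nH]ncn1)<-[C-:4]#[O+]>>[Co:5](<-[P:1](c1ccccc1)(c1ccccc1)c1ccccc1)([C@@H:6](CO[C@@H]1O[C@H](CSc2ncn[nH]2)[C@H]([C@H]1O)O)[CH3:2])(<-[C-]#[O+])<-[C-:4]#[O+]`

The source of both geometries and energies is OrbMol v2 (a neural network potential); OrbMol v2 was fitted to ωB97M-V/def2-TZVPD, and a small network taught at this level on similar steps corrected geometries and energies alike. At the start Co5 bears triphenylphosphine and two carbon monoxide ligands, alongside H5 and the side-on alkene of C2 and C6. In the start, C2 and C6 form that alkene; in the end form, C6 sits on Co5 as an alkyl carbon and C2 is a methyl group. The step is a hydride shift from cobalt to the end carbon of a bound alkene. C2-H5 forms while Co5-H5 and Co5-C2 turn into an agostic contact.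

The forecaster saw the structures, the type of step, the method and a remark on the start, but no number. The forecaster read the start as a hydride with H5 and P1 on the axis and the carbonyls and the side-on alkene around the waist. It reasoned that the alkene, lying in the waist, had to rotate before C2 could reach H5, and that this twist would cost part of the barrier by weakening back-donation from the metal. It expected H5 to bend off the axis toward C2, pushing the phosphine and carbonyls out of place. It judged that the carbonyls made H5 less hydridic, while the phosphine opposite loosened the Co5-H5 bond and helped migration. It reasoned that keeping C6 on cobalt put the sugar-bearing chain beside the crowded metal for a modest penalty, yet the open terminal C2 gave H5 an easy approach. It expected a compact, three-centred and fairly early saddle point, with Co5-H5 only a little stretched and C2-H5 still long.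

The calculation begins with the frame around cobalt. On Co5, P1 starts opposite H5, and at the end it stands beside H5. The alkene starts turned across the bond from Co5 to H5 and has not fully lined up at the transition state. The lengths around the moving hydrogen come next. Co5-H5 reads 1.49 Å in the transition structure, against 1.46 Å in the reactant form and 1.73 Å in the product form, and for Co5-H5 at the transition state the guess stood at 1.51 Å, 0.02 Å too long. C2-H5 is 1.63 Å in the transition structure and 1.17 Å in the product form; the guess for C2-H5 at the saddle point, 1.70 Å, came out 0.07 Å too long. The drawing omits it, but at the end H5 and C2 are still held by Co5, an agostic contact. The carbons of the alkene follow. At the transition state Co5-C2 is 2.10 Å; it is 2.07 Å in the reactant form and 2.20 Å in the product form. At the saddle point C6-C2 measures 1.41 Å; it is 1.39 Å in the reactant form and 1.50 Å in the product form. Co5-C6 is 2.05 Å in the transition state and 1.95 Å in the product form. Two angles frame the moving hydrogen. The angle C6-Co5-H5 is 85° at the saddle, and at the saddle point the angle Co5-H5-C2 comes to 84°. The carbonyl carbon C4 can be followed as well. Co5-C4 passes from 1.76 Å through 1.79 Å at the saddle point to 1.75 Å.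

Barriers are counted from the first minimum, in gas-phase electronic energy. The calculation yields a barrier that comes to 9.1 kcal/mol. A single initial conformer lies behind the barrier. The guess for the barrier, 11.0 kcal/mol, was 1.9 kcal/mol too high. End minus start is 0.8 kcal/mol, too little to call one the lower. Zero-point energy is left out of the electronic energies, while a hydrogen moves in this step. The complex was taken as a singlet throughout, and one arrangement of the ligands was computed. Only this step of the cycle was calculated. No other reactive group of the molecule was examined. The drawing fixed which carbon ends on cobalt, and the calculation did not choose it.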